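How much does the barrier of this fragmentation depend on the kind of calculation, and what do I allow for on a next step of its kind?

Let us begin with the drawing, `N[C:1](=O)[CH2:8][CH2:3]N>>N[CH:3]=[CH2:8].N[CH:1]=O`, where C1 is the carbonyl carbon of a primary amide group, bonded to its oxygen and its amino group, and C3 carries a second amino group and the hydrogen H3, with the methylene carbon C8 between them. The steps of one class all share one pattern of changing bonds between the same elements; in this step a carbon-hydrogen bond forms, a carbon-carbon bond breaks, a carbon-hydrogen bond breaks and a carbon-carbon single bond becomes a double bond; the members are steps that start from one molecule, taken from two public data sets and computed anew. The class takes in which changing bonds share an atom and leaves out all else in a structure; in size the members go up to 10 non-hydrogen atoms.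

The reactant is one open chain of three carbons, C1, C8 and C3, and each end of that chain is a carbon bearing an amino group. It has no ring and no formal charge. The hydrogen H3 passes from C3 to C1: C3-H3 breaks and C1-H3 forms. C8-C1 breaks, which cuts the chain between the methylene carbon and the carbonyl carbon, and C8-C3 rises to a double bond. At the saddle point the reacting atoms C1, C8, C3 and H3 form a ring of four atoms. Two molecules come apart: an enamine, with its amino group on C3 and a methylene end at C8, and formamide, where C1 now bears the former H3 in place of C8.

Counted from the minimum at the reactant end of the path: electronic energies, gas phase, geometries from B3LYP-D3(BJ)/def2-SVP throughout. 81.4 kcal/mol at M06-2X/def2-TZVP, 80.4 kcal/mol at ωB97M-V/def2-TZVP: this step's barrier moves by -1.0 kcal/mol between the two. For that change the class's median is +0.2 kcal/mol over 309 steps computed alike; eight of ten lie between -1.6 kcal/mol and +1.3 kcal/mol; this step lies inside that span. The class's median move is small, +0.2 kcal/mol, so it is the allowance that counts; for a next step of this class computed alike, add the class's median to its barrier at M06-2X/def2-TZVP and allow 1.8 kcal/mol either way for the barrier at ωB97M-V/def2-TZVP: in the class itself that held for eight of ten or more of the steps. Left as it stands, this step's 81.4 kcal/mol at M06-2X/def2-TZVP lies 1.0 kcal/mol from its barrier at ωB97M-V/def2-TZVP; the class's median added gives a sum of 81.6 kcal/mol, 1.2 kcal/mol away: within the allowance; here the barrier at M06-2X/def2-TZVP taken as it is lies nearer than the sum. This step is one of the 309 steps counted.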